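Student: What happens along the path when these two molecules join into one ring?

Tutor: Let us take it slowly, and start with the reaction as drawn: `c1ccc([N-:6][N+:4]#[CH:5])cc1.O=C[CH:3]=[CH2:2]>>O=C[C@H:3]1[N:6](c2ccccc2)[N:4]=[CH:5][CH2:2]1`. Look at each partner in turn. In `c1ccc([N-:6][N+:4]#[CH:5])cc1` the phenyl ring sits on N6, which carries the formal negative charge. Next to it stands N4 with the formal positive charge, and N4 is triple-bonded to C5, which bears one hydrogen. In `O=C[CH:3]=[CH2:2]` the aldehyde group sits on C3, and C2 is the methylene end of the double bond C2-C3.

Now the right-hand side, `O=C[C@H:3]1[N:6](c2ccccc2)[N:4]=[CH:5][CH2:2]1`. This molecule holds a ring of five atoms. Going round it, we meet N6, N4, C5, C2 and C3. The phenyl ring has stayed on N6, and the aldehyde group has stayed on C3.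

Reading the two sides against each other, two bonds form, C5-C2 and N6-C3. C2-C3 drops to a single bond. C5-N4 is drawn triple on the left and double on the right.

As drawn, from left to right, this step is a 1,3-dipolar cycloaddition of a nitrile imine to an alkene.

To follow the path, we need a convention for the numbers: the level is B3LYP-D3(BJ)/def2-SVP in the gas phase, the energies are given in electronic energy and a barrier is counted from the complex of the two partners, unless something else is named. For the bonds, bond orders are Wiberg bond orders in the IAO basis.

Look at the two pairs of atoms that must join, C5 with C2 and N6 with C3. 2% of the way along the stretch of the path in which the bonds change, the electronic energy at B3LYP-D3(BJ)/def2-SVP in the gas phase lies 1.5 kcal/mol above the complex of the two partners; C5-C2 measures 2.71 Å (bond order 0.08), N6-C3 measures 2.79 Å (0.04).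

Where does the transition state lie? The transition state is reached at 24% of the stretch of the path in which the bonds change.

How high is it? The climb comes out as a 3.7 kcal/mol barrier in electronic energy above the complex of the two partners at B3LYP-D3(BJ)/def2-SVP in the gas phase, and beside it stands a 6.5 kcal/mol barrier in electronic energy above the complex of the two partners at ωB97M-V/def2-TZVP//B3LYP-D3(BJ)/def2-SVP in the gas phase.

How far have the forming bonds changed at that saddle point? At the transition state the two forming bonds stand, on average, at 19% of their change in bond order; under 40% counts as early and over 60% as late, so it is early; the per cent of the stretch measures something else, the place on the way.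

Do the two new bonds change together, or one after the other? Along the path C5-C2 changes before N6-C3. In numbers, C5-C2 has made half of its change by 36% of the stretch of the path in which the bonds change, and N6-C3 has made half of its change by 68% of that stretch. The path runs in one stage.

Turn again to the same two pairs of atoms, C5 with C2 and N6 with C3. 51% of the way along the stretch of the path in which the bonds change, the electronic energy at B3LYP-D3(BJ)/def2-SVP in the gas phase lies 11.1 kcal/mol below the complex of the two partners; C5-C2 measures 1.73 Å (bond order 0.81), N6-C3 measures 2.44 Å (0.34).

At 51% of that stretch the path is not yet at its end: the energy there lies 43.2 kcal/mol above the minimum at the product end of the path. The calculation gives a reaction energy that comes to -54.3 kcal/mol in electronic energy between the minima at the two ends of the path at B3LYP-D3(BJ)/def2-SVP in the gas phase.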